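In `C[S@:4](=O)[O:3][CH2:5][C:9](c1ccc(Br)cc1)=[CH2:7]>>C[S@@:4](=O)([CH2:7][C:9](c1ccc(Br)cc1)=[CH2:5])=[O:3]`, the bond to be made is C7-S4 and the bond to be broken is C5-O3.

As drawn, from left to right, this step is a [2,3] rearrangement of an allyl sulfinate to an allyl sulfone.

What sits at the reacting atoms of the reactant? S4 bears a methyl group, a terminal oxygen and O3, and O3 links it to the methylene carbon C5. C5 stands on C9, which carries a phenyl ring with bromine para to C9 and a double bond to the terminal methylene carbon C7.

Which other bonds of the chain change as drawn? C7-C9 drops to a single bond, C9-C5 rises to a double bond, and O3-S4 rises to a double bond.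

What is new in the product? S4 now bears two oxygens, the methyl group and C7, and C5 is now a terminal methylene carbon.

What do the reacting atoms form at the saddle point? There S4, O3, C5, C9 and C7 form a ring of five atoms.

In this class one molecule passes through the saddle point; level, geometries and harmonic frequencies: B3LYP-D3(BJ)/def2-SVP, gas phase; both barriers count from the reactant at its lowest located minimum. A barrier with zero-point energy is the electronic barrier plus the change in the energy that vibrations retain at absolute zero. In electronic energy the barrier is 36.4 kcal/mol, with zero-point energy 35.0 kcal/mol: this step's correction comes to -1.4 kcal/mol. 48 of this class's steps give a median correction of -1.1 kcal/mol; their middle four fifths span -1.4 kcal/mol to -0.9 kcal/mol; the step told here lies at the lower end of that range. On a further step of the class take 1.1 kcal/mol off the electronic barrier and keep a margin of 0.3 kcal/mol: that held in at least four of five counted steps. 36.4 kcal/mol less 1.1 kcal/mol leaves 35.3 kcal/mol; computed: 35.0 kcal/mol; the gap, 0.3 kcal/mol, lies inside the margin.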